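The reactant end of the path holds `FC(F)(F)/[C:5](=[CH:1]/[C:9](c1ccccc1)=[CH2:3])[CH3:8]`, an open chain of five carbons, C8, C5, C1, C9 and C3, with H8 on its terminal methyl carbon C8. C5 carries the trifluoromethyl group and C8, and stands in a double bond to C1. C1 is joined by a single bond to C9, which carries the phenyl ring and stands in a double bond to the methylene end C3. The two double bonds are C5-C1 and C9-C3, linked by the single bond C1-C9. The whole change as drawn is `FC(F)(F)/[C:5](=[CH:1]/[C:9](c1ccccc1)=[CH2:3])[CH3:8]>>FC(F)(F)[C:5](/[CH:1]=[C:9](/c1ccccc1)[CH3:3])=[CH2:8]`. As drawn, from left to right, this step is a [1,5]-sigmatropic hydrogen shift. Reading the two sides against each other, H8 moves from C8, at one end of the chain, to C3, at the other end. The H8-C3 bond forms and H8-C8 breaks. C8-C5 rises to a double bond and C1-C9 rises to a double bond; C5-C1 drops to a single bond and C9-C3 drops to a single bond. C3 is the methyl carbon on the product side, bonded to C9, which bears the phenyl ring; C8 is the methylene end on C5, which bears the trifluoromethyl group. Neither the phenyl ring nor the trifluoromethyl group has a bond among those that change.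

To follow the shift along the path, energies and bond orders are needed. What follows is electronic energy at B3LYP-D3(BJ)/def2-SVP in the gas phase wherever nothing else is named, with each barrier counted from the minimum at the reactant end of the path. By bond order is meant the Wiberg bond order in the IAO basis, by charge the IAO charge. The atoms to look at are H8 and its two carbon neighbours, C8 and C3. In the calculation, 5% into the stretch of the path in which the bonds change, the electronic energy at B3LYP-D3(BJ)/def2-SVP in the gas phase stands at 15.3 kcal/mol above the minimum at the reactant end of the path; H8-C3 is 2.01 Å long (bond order 0.06), H8-C8 is 1.11 Å long (0.89).

Where does the transition state lie? The transition state lies at 49% of the stretch of the path in which the bonds change. How high is the climb to it? The calculation gives a 33.3 kcal/mol barrier in electronic energy above the minimum at the reactant end of the path at B3LYP-D3(BJ)/def2-SVP in the gas phase. Beside it stands a 38.2 kcal/mol barrier in electronic energy above the minimum at the reactant end of the path at ωB97M-V/def2-TZVP//B3LYP-D3(BJ)/def2-SVP in the gas phase. How far have the bond changes come there? Judged by how far the bond changes have come, the transition state is central. Do the bonds change in one stage or in several? Along the path the bonds change in one stage. Which of the two bonds to H8 has come further at the transition state? H8-C8 and H8-C3 are about equally far along at the transition state. Taken bond by bond, H8-C3 is half changed at 49% of the stretch of the path in which the bonds change, and H8-C8 is half changed at 48% of that stretch.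

The atoms to look at next are once more H8, C3 and C8. Subsequently, 73% into the stretch of the path in which the bonds change, the electronic energy at B3LYP-D3(BJ)/def2-SVP in the gas phase stands at 23.9 kcal/mol above the minimum at the reactant end of the path; H8-C3 is 1.14 Å long (bond order 0.82), H8-C8 is 1.79 Å long (0.12). The point at 73% of that stretch is not the path's end: its energy stands 22.7 kcal/mol above the minimum at the product end of the path. The calculation finds a 1.2 kcal/mol reaction energy in electronic energy between the minima at the two ends of the path at B3LYP-D3(BJ)/def2-SVP in the gas phase.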